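Student: How far along its path does the saddle point of this step lie, and does the step go with others of its kind?

Tutor: Let us start with the drawing and with what sits on each atom that takes part. The reaction as drawn is `CCC[C@:5]1(CC)[CH2:2][C:1](=O)[O:3]1>>CCC[C:5](CC)=[O:3].O=[C:1]=[CH2:2]`. On the left stands one molecule, a ring of four atoms: C1, C2, C5 and O3. C5 carries two carbon chains, a propyl group and an ethyl group, and its other two bonds go to C2 and to the ring oxygen O3. C5 has four different neighbours, and the reactant is drawn with one defined configuration there. C2, next to it, is a plain methylene carbon with two hydrogens and no further group. C1 carries a doubly bonded oxygen that bears no label, and its two single bonds go to C2 and O3. O3 bears no group of its own; it links C1 and C5. On the right stand two molecules. One is the ketene, in which C1 keeps its unlabelled oxygen and C2 keeps its two hydrogens. The other is the carbonyl compound, in which C5 still holds the propyl and ethyl groups and O3 is the carbonyl oxygen.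

The step drawn here, read from left to right, is a [2+2] cycloreversion of a beta-lactone to a ketene and a carbonyl compound.

Now take the ring apart, bond by bond. C2-C5 breaks. O3-C1 breaks. These are opposite sides of the ring: C2-C5 joins the methylene carbon to the carbon with the two chains, and O3-C1 joins the ring oxygen to the carbon with the unlabelled oxygen. The other two sides stay, and each of them changes its order. C2-C1 rises to a double bond, and this gives the ketene its carbon-carbon double bond. C5-O3 rises to a double bond, and this gives the second product its carbonyl group. No hydrogen moves in this step, and the propyl and ethyl groups stay on C5 throughout. Every atom of the reactant is found again in one of the two products, the methylene carbon and C1 in the ketene, and C5 and O3 in the carbonyl compound.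

Counted from the minimum at the reactant end of the path, the energies are electronic, at B3LYP-D3(BJ)/def2-SVP in the gas phase; how far a bond has come is measured by the share made of its change in Wiberg bond order from end to end of the path.

50.7 kcal/mol is the barrier, +22.9 kcal/mol the reaction energy.

The saddle point has C2-C5 at 2.36 Å (bond order 0.30) and O3-C1 at 1.67 Å (bond order 0.54).

On the mean the two breaking bonds have come 59% of their way at the saddle point; the 143 steps of its class computed alike show a median of 62%, eight of ten between 55% and 68%: this step lies inside that span.

Halved at the median of their reaction energies, +25.4 kcal/mol, these steps show a median of 57% at the saddle points of the less uphill half and of 65% in the other half: in this class the bonds have come less far at the saddle points of the less uphill steps; this step is of the less uphill half.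

Three classes computed alike, in the order of their median reaction energies, each with that median and with the median of how far the bonds have come at its saddle points: 223 steps of the kind a 1,3-dipolar cycloaddition of a nitrone to an alkyne: -43.3 kcal/mol, 31%; 90 steps of the kind a Wolff rearrangement: -23.2 kcal/mol, 40%; this step's own class, 143 steps: +25.4 kcal/mol, 62%.

Within 7 points of the median of this step's class: there lie eight of ten or more of its steps, and so much a next step of the class has to allow for; less far the less uphill that next step is. At the more reliable ωB97M-V/def2-TZVP the median reaction energy for the Wolff rearrangement would be about -33 kcal/mol in place of -23.2 kcal/mol.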